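We begin with what the forecaster has in front of it: the drawn structures, the bonds that change, the level, the medium and the question put to it. It has no number of the calculation at all. So let us write on the board what it sees, `CCOc1ccc[n:2]c1.C/C=C/[CH2:5][Br:6]>>C/C=C/[CH2:5][n+:2]1cccc(OCC)c1.[Br-:6]`. The step drawn here, read from left to right, is a Menshutkin-type alkylation of an azine at nitrogen by an alkyl halide. Partner A is `CCOc1ccc[n:2]c1`, which bears N2, and partner B is `C/C=C/[CH2:5][Br:6]`, which bears C5 and Br6. N2 is the ring nitrogen of partner A, and the ethoxy group sits on the ring carbon meta to it. C5 is the methylene carbon of partner B; it carries Br6 and is joined to the alkene. As drawn, N2-C5 forms and C5-Br6 breaks in the same step.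

Now we follow the forecaster's reasoning. The forecaster pictured N2 attacking C5 from the side opposite Br6. The forecaster reasoned that the ethoxy group would make partner A a slightly weaker nucleophile and would raise the barrier a little. The forecaster argued that the double bond next to C5 should lower the barrier compared with a simple primary alkyl bromide. The forecaster assumed bromide would leave readily and the polar medium would help. The forecaster concluded with a figure for the barrier from these effects. For the geometry, the forecaster assumed a roughly symmetric transition state at this primary allylic carbon. It reasoned that the carbon-bromine bond would be stretched well beyond its normal length and that the forming nitrogen-carbon bond would still be long. It concluded that breaking and forming should be comparably advanced and that the transition state would be central.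

With that on the board, we turn to the calculation. The path has a single stage. What does the breaking bond look like along that path? We write a C5-Br6 distance of 2.03 Å at the reactant end of the path and beside it a C5-Br6 distance of 2.57 Å at the transition state. The forecast of 2.42 Å for C5-Br6 was 0.15 Å too short, which counts as a hit. And the forming bond? Here we write an N2-C5 distance of 1.50 Å at the product end of the path and then an N2-C5 distance of 2.41 Å at the transition state. The forecast of 2.10 Å for N2-C5 was 0.31 Å too short.

Distances are one scale, and we want a second one. Bond orders are Wiberg bond orders in the IAO basis and charges are IAO charges, at B3LYP-D3(BJ)/ma-def2-SVP (with p functions on hydrogen). The saddle point carries an N2-C5 bond order of 0.18 at the transition state and a C5-Br6 bond order of 0.41. How far has each bond come? N2-C5 has made 20% of its change in bond order, and C5-Br6 has made 55% of its change in bond order. On average the two forming and breaking bonds stand at 37% of their change in bond order. Beside these figures we note a synchronicity of 0.52 at the transition state. Turning to the look of the saddle point, the blind forecast that the transition state would be central does not hold: the transition state is early. C5-Br6 is further along than N2-C5 at the transition state. Breaking and forming are thus less evenly advanced than the forecaster had guessed.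

Where does the charge sit? We pair -0.17 e on Br6 at the reactant end of the path with -0.65 e on Br6 at the transition state. Then we pair -0.24 e on C5 at the reactant end of the path with -0.09 e on C5 at the transition state. And -0.31 e on N2 at the reactant end of the path goes with -0.22 e on N2 at the transition state. Counted by molecule, partner A has given up 0.17 e of charge at the transition state, and partner B has taken up 0.17 e of charge at the transition state. On the frontier orbitals, the gap from the HOMO of partner A to the LUMO of partner B at B3LYP-D3(BJ)/ma-def2-SVP (with p functions on hydrogen), 5.4 eV, is smaller than the gap from the HOMO of partner B to the LUMO of partner A at B3LYP-D3(BJ)/ma-def2-SVP (with p functions on hydrogen), 5.9 eV.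

Now for the energies. Barriers are counted from the separated molecules; unless something else is named they are given in electronic energy, in a conductor-like polarizable continuum model of acetonitrile, at PBE0-D3(BJ)/def2-TZVP//B3LYP-D3(BJ)/ma-def2-SVP (with p functions on hydrogen); the geometries were optimised in that medium too. What does it cost to bring the two partners into their saddle-point shapes? The electronic distortion energy of partner B at B3LYP-D3(BJ)/ma-def2-SVP (with p functions on hydrogen) in a conductor-like polarizable continuum model of acetonitrile, 10.4 kcal/mol, is larger than that of partner A, 1.5 kcal/mol. Opposite that cost we write an electronic interaction energy of -6.8 kcal/mol between the two distorted partners at the transition state at B3LYP-D3(BJ)/ma-def2-SVP (with p functions on hydrogen) in a conductor-like polarizable continuum model of acetonitrile. For the step as a whole, the calculation has a reaction energy in electronic energy between the separate, relaxed molecules of the two sides at PBE0-D3(BJ)/def2-TZVP//B3LYP-D3(BJ)/ma-def2-SVP (with p functions on hydrogen) in a conductor-like polarizable continuum model of acetonitrile that comes to -17.6 kcal/mol. How high is the climb? One entry on the board is a 5.0 kcal/mol barrier in electronic energy above the separated molecules at B3LYP-D3(BJ)/ma-def2-SVP (with p functions on hydrogen) in a conductor-like polarizable continuum model of acetonitrile. The entry we came for is a 10.3 kcal/mol barrier in electronic energy above the separated molecules at PBE0-D3(BJ)/def2-TZVP//B3LYP-D3(BJ)/ma-def2-SVP (with p functions on hydrogen) in a conductor-like polarizable continuum model of acetonitrile. The blind forecast of 22.0 kcal/mol for the barrier in electronic energy above the separated molecules at PBE0-D3(BJ)/def2-TZVP//B3LYP-D3(BJ)/ma-def2-SVP (with p functions on hydrogen) in a conductor-like polarizable continuum model of acetonitrile was 11.7 kcal/mol too high.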